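In `CCCC[C@:2]1([Cl:1])[N:5]=[N:9]1>>CCCC[C:2][Cl:1].[N:5]#[N:9]`, the bonds that have to break are C2-N5 and C2-N9. As drawn, from left to right, this step is a loss of dinitrogen from a diazirine to a carbene. Nothing new has to be made: no bond joins two atoms that were apart in the reactant. The reactant, `CCCC[C:2]1([Cl:1])[N:5]=[N:9]1`, is a three-membered ring of C2, N5 and N9 with a double bond between the two nitrogens. C2 is the one ring carbon; outside the ring it carries the chlorine Cl1 and a straight butyl chain, and it has no hydrogen. N5-N9 rises to a triple bond in `N#N`, the dinitrogen that leaves. The other product, `CCCC[C:2][Cl:1]`, is the carbene, in which C2 has two bonds, one to Cl1 and one to the butyl chain. All barriers rest on electronic energies from B3LYP-D3(BJ)/def2-SVP; each barrier stands above the reactant at its lowest located minimum; nothing was optimised in a solvent model: the gas-phase geometries are kept, and the energy in such a model is computed on them as they are. This step has a barrier of 34.7 kcal/mol in a conductor-like polarizable continuum model of acetonitrile and one of 35.3 kcal/mol in the SMD (solvation model based on density) continuum model of acetonitrile, a shift of +0.6 kcal/mol with the change of model. In the class as counted, 105 steps, the same change of model shifts the barrier by +0.6 kcal/mol in the median, and by +0.1 kcal/mol to +1.0 kcal/mol in eight of ten; this step is one of the counted; it lies within that span. When a further step of the class is taken up, to get the barrier in the SMD model of acetonitrile, add 0.6 kcal/mol to the one in the conductor-like model of acetonitrile; the margin that goes with the estimate is 0.5 kcal/mol (so far does the span reach from its median); the margin tells how well the one model's barrier can stand in for the other's, nothing on either model's accuracy; more than half of the median shift is margin here (0.5 kcal/mol of 0.6 kcal/mol): the direction carries to a further step, the size much less so. Put to this step, the rule gives 34.7 kcal/mol plus 0.6 kcal/mol, or 35.3 kcal/mol: to the tenth the barrier computed in the SMD model of acetonitrile; the barrier in the conductor-like model of acetonitrile, left as it is, lies 0.6 kcal/mol from the value computed in the SMD model of acetonitrile.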